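`O=C[C:10]1=[C:7](c2ccccc2)[O:8][C:6](=[O:9])[C:5]1=[O:3]`

O8-C6 and C6-C5 are the two bonds to break in `O=C[C:10]1=[C:7](c2ccccc2)[O:8][C:6](=[O:9])[C:5]1=[O:3]>>O=C[C:10]([C:7](c1ccccc1)=[O:8])=[C:5]=[O:3].[C-:6]#[O+:9]`.

As drawn, from left to right, this step is a loss of carbon monoxide from a furan-2,3-dione to an alpha-oxoketene.

Nothing new joins atoms that started apart: every connection on the product side already exists in the reactant, and what differs there is bond multiplicity.

Reactant first, `O=C[C:10]1=[C:7](c2ccccc2)[O:8][C:6](=[O:9])[C:5]1=[O:3]`: a five-membered ring of four carbons and one oxygen, with a phenyl ring and a formyl group as its substituents. Walking the labels: C10 carries the formyl group and is double-bonded to C7. C7 carries the phenyl ring and has a single bond to O8. O8 links on to C6, a carbonyl carbon whose oxygen is O9. C6 is bonded to C5, a ketone carbon whose oxygen is O3, and C5 is bonded to C10.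

Two molecules on the right. `[C-:6]#[O+:9]` is carbon monoxide, made up of C6 and O9, drawn with formal charges, minus on C6 and plus on O9. C6-O9 rises to a triple bond. `[O:3]=[C:5]=[C:10](C=O)[C:7](=[O:8])c1ccccc1` is the ketene, and its one remaining ring is the phenyl ring. O8-C7 rises to a double bond, which makes C7 the carbonyl carbon of a benzoyl group. C5-C10 rises to a double bond, and C5 is the central carbon of the ketene unit, double-bonded to both C10 and O3. C10-C7 drops to a single bond. On C10 the product has the formyl group and the benzoyl group as its two substituents.

The two levels differ in how the energy is computed, not in the structures: the geometries are those of B3LYP-D3(BJ)/def2-SVP; electronic energies in the gas phase are used throughout; by reaction energy is meant the difference between the separate, relaxed molecules of the two sides. This step's reaction energy is 22.7 kcal/mol at B3LYP-D3(BJ)/def2-SVP and 14.3 kcal/mol at B3LYP-D3(BJ)/def2-TZVP; that is a shift of -8.4 kcal/mol. Within the class, over 350 counted steps, shifts run from -7.7 kcal/mol to -6.1 kcal/mol in eight cases of ten, with a median of -6.6 kcal/mol; among those counted, this step lies under that span. With a further step of this class in hand, its reaction energy at B3LYP-D3(BJ)/def2-SVP less 6.6 kcal/mol stands for the one at B3LYP-D3(BJ)/def2-TZVP, give or take 1.1 kcal/mol (how far that span reaches from its median); the margin tells how well the one level can stand in for the other in this class, not how accurate either is. For this step the rule yields 22.7 kcal/mol less 6.6 kcal/mol, that is 16.1 kcal/mol; at B3LYP-D3(BJ)/def2-TZVP the calculation gives 14.3 kcal/mol; the two values lie 1.8 kcal/mol apart, outside the margin.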